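A: How high is the barrier for `C[C:9]1=[C:5](c2cccnc2)[CH2:6][C:3](=O)[O:1][CH2:4]1>>C[C:9]([C:5](c1cccnc1)=[CH2:6])=[CH2:4].O=[C:3]=[O:1]`, and how far does that number shift from one setting of the calculation to another?

B: Begin with the groups on the ring of `C[C:9]1=[C:5](c2cccnc2)[CH2:6][C:3](=O)[O:1][CH2:4]1`. Six atoms make up that ring: C3, O1, C4, C9, C5 and C6. C3 is the carbonyl carbon of an ester group and O1 is the ester oxygen inside the ring, so the ring is a cyclic ester. O1 is joined to C4, a methylene carbon, and C3 is joined to C6, a second methylene carbon. Between those two methylene carbons stand C9 and C5, which share the double bond of the ring. C9 carries a methyl group. C5 carries a second six-membered ring, one that holds a nitrogen atom, attached at the carbon meta to that nitrogen.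

Now look at what the arrow asks for. Each methylene carbon holds one bond into the ester unit, and those are the two bonds that break: C6-C3 and C4-O1. C3 and O1 stay bonded to each other and leave as `O=[C:3]=[O:1]`, with the carbonyl oxygen still on C3. O1-C3 rises to a double bond. The four remaining carbons, C6, C5, C9 and C4, form the chain of `[CH2:4]=[C:9](C)[C:5](=[CH2:6])c1cccnc1`. C6-C5 rises to a double bond, C9-C4 rises to a double bond, and C5-C9 drops to a single bond. The methyl group stays on C9 and the nitrogen-bearing ring stays on C5, and no bond inside either group changes. All of these changes belong to one step, so one saddle point stands between the reactant and the two products. How high does that saddle point stand?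

No structure was relaxed in a solvent: each number there rests on single points at the gas-phase geometries and is set against the gas phase; energies are electronic, at B3LYP-D3(BJ)/def2-SVP, the barrier counted from the minimum at the reactant end of the path; 0.5 kcal/mol or less counts as about the same. For this step the calculation finds a barrier of 37.9 kcal/mol in the gas phase. For acetonitrile, the conductor-like model lowers the barrier by 1.9 kcal/mol; SMD lowers it by 1.0 kcal/mol. For toluene, the conductor-like model lowers the barrier by 1.0 kcal/mol; SMD lowers it by 0.1 kcal/mol: the second counts as about the same as in the gas phase. Acetonitrile leaves the barrier 0.9 kcal/mol below where toluene leaves it, both in the conductor-like model. The charges are IAO charges. The labelled atoms are C3, O1, C4, C9, C5 and C6, the ring atoms of the drawn reactant; at them C6-C3 and C4-O1 break, C6-C5, C9-C4 and O1-C3 rise to double bonds, and C5-C9 drops to a single bond. At the transition state the labelled atoms bear 0.27 e more charge, signs aside, than at the reactant end of the path. Of every 100 steps computed alike whose labelled atoms bear over 0.10 e more charge, signs aside, at the transition state, acetonitrile in the conductor-like model lowers the barrier in 64, leaves it about the same in 20 and raises it in 16: this step is one of the 64 with the lower barrier; in SMD acetonitrile lowers this step's barrier.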